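`FC(F)(F)[C:6]([O:1][C@@H:3](c1ccccn1)[CH:4]=[CH2:2])=[NH:5]`

What sits on the reacting atoms? C6 bears the trifluoromethyl group and is bonded to O1 and N5. C3 bears a pyridine ring and is bonded to O1 and C4. C2 is the terminal carbon of the vinyl group and carries no substituent. The step as drawn is `FC(F)(F)[C:6]([O:1][C@@H:3](c1ccccn1)[CH:4]=[CH2:2])=[NH:5]>>FC(F)(F)[C:6](=[O:1])[NH:5][CH2:2]/[CH:4]=[CH:3]\c1ccccn1`. The step drawn here, read from left to right, is a [3,3]-sigmatropic rearrangement of an allylic imidate to an amide (the Overman type).

Which bonds have to change? N5-C2 forms and O1-C3 breaks. In the drawing, C6-O1 rises to a double bond, C3-C4 rises to a double bond, N5-C6 drops to a single bond and C4-C2 drops to a single bond. The reacting atoms form a ring of six atoms at the transition state, in a chair shape. The alkene of the product is drawn cis, with the pyridine ring and C2 on the same side.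

What should all this cost? The forecaster reasoned that the trifluoromethyl group would loosen the breaking carbon-oxygen bond. The pyridine ring should also help that bond to go. The forecaster judged that the cis alkene would add a cost to the climb. And what should the step release? The forecaster argued that the amide carbon-oxygen double bond would be worth much more than the imidate carbon-nitrogen double bond. It reasoned that conjugation of the ring with the new alkene would add to that gain, and it expected the cis geometry to give a part of it back.

Any number needs a convention before it means anything: energies are given in electronic energy at ωB97M-V/def2-TZVP//B3LYP-D3(BJ)/def2-SVP in the gas phase and a barrier is counted from the reactant at its lowest located minimum, unless something else is named.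

How high is the saddle point, then? The calculation arrives at a barrier of 35.4 kcal/mol above the reactant at its lowest located minimum, in electronic energy at ωB97M-V/def2-TZVP//B3LYP-D3(BJ)/def2-SVP in the gas phase. The blind forecast of 29.0 kcal/mol for the barrier in electronic energy above the reactant at its lowest located minimum at ωB97M-V/def2-TZVP//B3LYP-D3(BJ)/def2-SVP in the gas phase turned out 6.4 kcal/mol too low.

Is that starting point the one to trust blindly? A second starting point is the minimum at the reactant end of the path. Measured from it, the saddle point stands at a barrier of 28.8 kcal/mol above the minimum at the reactant end of the path, in electronic energy at ωB97M-V/def2-TZVP//B3LYP-D3(BJ)/def2-SVP in the gas phase.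

What happens if the structures stay and the method changes? Keeping the structures of the saddle point and of the minima on both sides as B3LYP-D3(BJ)/def2-SVP gave them, the barrier in electronic energy above the reactant at its lowest located minimum in the gas phase is 28.2 kcal/mol at B3LYP-D3(BJ)/def2-SVP, 27.2 kcal/mol at B3LYP-D3(BJ)/6-31G(d), 28.1 kcal/mol at B3LYP-D3(BJ)/def2-TZVP, 35.9 kcal/mol at ωB97X-D/def2-SVP and 35.4 kcal/mol at ωB97M-V/def2-TZVP. Each change needs checking on its own. Set against B3LYP-D3(BJ)/def2-SVP, B3LYP-D3(BJ)/6-31G(d)//B3LYP-D3(BJ)/def2-SVP moves the barrier, counted from the reactant at its lowest located minimum, by 1.0 kcal/mol: the two values count as about the same; both barriers are in electronic energy in the gas phase. Next, set against B3LYP-D3(BJ)/def2-SVP, B3LYP-D3(BJ)/def2-TZVP//B3LYP-D3(BJ)/def2-SVP moves the barrier, counted from the reactant at its lowest located minimum, by 0.1 kcal/mol: the two values count as about the same; both barriers are in electronic energy in the gas phase. For the third comparison, set against B3LYP-D3(BJ)/def2-SVP, ωB97X-D/def2-SVP//B3LYP-D3(BJ)/def2-SVP raises the barrier, counted from the reactant at its lowest located minimum, by 7.7 kcal/mol; both barriers are in electronic energy in the gas phase.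

And what does a surrounding medium do to the climb? Going from the gas phase to a conductor-like polarizable continuum model of toluene at B3LYP-D3(BJ)/def2-SVP, in electronic energy, moves the barrier, counted from the reactant at its lowest located minimum, by 0.9 kcal/mol: the two values count as about the same. Then, going from the gas phase to the SMD (solvation model based on density) continuum model of toluene at B3LYP-D3(BJ)/def2-SVP, in electronic energy, lowers the barrier, counted from the reactant at its lowest located minimum, by 1.9 kcal/mol. With the other solvent, going from the gas phase to a conductor-like polarizable continuum model of acetonitrile at B3LYP-D3(BJ)/def2-SVP, in electronic energy, lowers the barrier, counted from the reactant at its lowest located minimum, by 1.7 kcal/mol. Finally, going from the gas phase to the SMD (solvation model based on density) continuum model of acetonitrile at B3LYP-D3(BJ)/def2-SVP, in electronic energy, lowers the barrier, counted from the reactant at its lowest located minimum, by 2.4 kcal/mol.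

Where does the step lead? The calculation ends on a reaction energy of -19.3 kcal/mol between the reactant and the product, each at its lowest located minimum, in electronic energy at ωB97M-V/def2-TZVP//B3LYP-D3(BJ)/def2-SVP in the gas phase. The blind forecast of -17.0 kcal/mol for the reaction energy in electronic energy between the reactant and the product, each at its lowest located minimum at ωB97M-V/def2-TZVP//B3LYP-D3(BJ)/def2-SVP in the gas phase turned out 2.3 kcal/mol too high. The path itself has a reaction energy of -25.8 kcal/mol between the minima at the two ends of the path, in electronic energy at ωB97M-V/def2-TZVP//B3LYP-D3(BJ)/def2-SVP in the gas phase. Beside it stands a reaction energy of -32.7 kcal/mol between the minima at the two ends of the path, in electronic energy at B3LYP-D3(BJ)/def2-SVP in the gas phase.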